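`[H]/N=[C:2](\N)[NH:5][C:8](C)=[C:7](C)C>>[H]/N=[C:2](\N)[C:7](C)(C)/[C:8](C)=[N:5]/[H]`

As drawn, the reactant is a guanidine whose one nitrogen carries an alkenyl group with three methyl groups on the double bond. In the product the amidine carbon sits on a quaternary carbon next to a newly drawn imine. One bond forms, C2-C7, and one bond breaks, N5-C2. The reacting atoms form a ring of four atoms at the transition state.

In e, and in the order reactant end of the path, transition state, product end, the labelled atoms bear these IAO charges, at B3LYP-D3(BJ)/def2-SVP: C2 0.35, 0.32, 0.26; N5 -0.34, -0.21, -0.45; C8 0.07, 0.24, 0.20; C7 -0.01, -0.11, 0.01.

C8 is the alkene carbon that bears one methyl group and the nitrogen N5; in the product it is the imine carbon. In the calculation, the largest shift toward positive charge among the labelled atoms on the way to the transition state is C8's: 0.17 e.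

Bond by bond, the Wiberg order (IAO basis, at B3LYP-D3(BJ)/def2-SVP) at the reactant end of the path, the transition state, the product end: C2-C7 0.02, 0.51, 0.92; N5-C2 1.10, 0.76, 0.02; N5-C8 1.05, 1.64, 1.91; C8-C7 1.76, 1.08, 0.95.

C2 is the central carbon of the guanidine, and it keeps its imino and amino nitrogens on both sides of the arrow. C7 is the alkene end with two methyl groups, and N5 is the nitrogen that links the guanidine carbon to the alkene. By the computed orders, among the bonds that form or break the one furthest along at the transition state is C2-C7, which forms, at 55% of its change in bond order; the one least far along is N5-C2, which breaks, at 32%.

Over the bonds that form or break (C2-C7 and N5-C2), and not over those that only change their order, the synchronicity at the transition state comes to 0.73; at 1 all of them would have gone through the same share of their change in bond order.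

Reactant end of the path, transition state, product end: in that order, the sum of the Wiberg orders of the changing bonds that end at one atom: C8 (N5-C8 and C8-C7): 2.81, 2.72, 2.86, the transition state's neither the lowest nor the highest of the three by as much as 0.10.

For the passage of C2 across the ring of four atoms, the calculation finds a 65.0 kcal/mol barrier in electronic energy above the minimum at the reactant end of the path at ωB97M-V/def2-TZVP//B3LYP-D3(BJ)/def2-SVP in the gas phase.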